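`[CH3:1][OH:5].COC[C:6](c1cccc(Cl)c1)=[O:8]>>[CH2:1]=[O:5].COC[C@H:6](c1cccc(Cl)c1)[OH:8]`

`[CH3:1][OH:5].COC[C:6](CC(C)C)=[O:8]>>[CH2:1]=[O:5].COC[C@H:6](CC(C)C)[OH:8]`

One class holds both reactions shown: taken from left to right as drawn, either one is an uncatalysed transfer of two hydrogens from an alcohol to a carbonyl group.

The one change between the two structures is the group on C6: a 3-chlorophenyl ring in the 3-chlorophenyl member, an isobutyl chain in the isobutyl member. Left-hand side of each reaction: methanol, plus a ketone with C6 as its carbonyl carbon and O8 as its carbonyl oxygen. Right-hand side of each: formaldehyde, plus a secondary alcohol with its hydroxyl group on C6. The bond changes are the same for both members. New on the right are H1-C6 and H5-O8. Gone from the left are H1-C1 and O5-H5. C1-O5 rises to a double bond, and C6-O8 drops to a single bond. The changed group sits directly on C6, on both sides of each reaction, so it stands on an atom whose bonds change. In the 3-chlorophenyl member, a ring carbon is the atom bonded to C6, and the chlorine stands further off, meta to that ring carbon. In the isobutyl member, a methylene carbon is the atom bonded to C6, and the branching carbon stands one atom further off.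

Lower means more negative or less positive, and a lower member is named only where the two differ by more than 1.0 kcal/mol; the same structures, those optimised at B3LYP-D3(BJ)/def2-SVP, are used at both levels; a reaction energy is, for both members, the difference between the separate, relaxed molecules of the two sides, left-hand side subtracted from right-hand side; neither the kind of energy nor the medium changes: each number is an electronic reaction energy in the gas phase.

Taken at M06-2X/def2-TZVP, the reaction energy is 5.3 kcal/mol in the 3-chlorophenyl member's case and 6.5 kcal/mol in the isobutyl member's, so that the 3-chlorophenyl member lies 1.2 kcal/mol lower.

The 3-chlorophenyl member has a reaction energy of 5.0 kcal/mol at ωB97M-V/def2-TZVP, the isobutyl member one of 6.5 kcal/mol; the difference comes to 1.5 kcal/mol, and the lower value belongs to the 3-chlorophenyl member.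

Subtracting the 3-chlorophenyl member's reaction energy from the isobutyl member's gives the energy of a formal exchange: the isobutyl member's reaction forwards, the 3-chlorophenyl member's backwards.

The step from M06-2X/def2-TZVP to ωB97M-V/def2-TZVP changes the reaction energy of the 3-chlorophenyl member by -0.3 kcal/mol and that of the isobutyl member by 0.0 kcal/mol; the difference between the two changes by 0.3 kcal/mol, from +1.2 kcal/mol to +1.5 kcal/mol.

The count for this class covers 249 pairs built from 225 reactions: one reaction energy shifts by 0.2 kcal/mol and a pair's difference by 0.2 kcal/mol (median sizes); in eight pairs out of ten the difference changes by 0.4 kcal/mol at most; of 154 pairs with a lower member at M06-2X/def2-TZVP, that member is still the lower at ωB97M-V/def2-TZVP in 150, the other one in none, and the call is too close in 4; this pair is part of that count.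

If the pair is a new one of this class, take the difference as it stands at M06-2X/def2-TZVP and use that value at ωB97M-V/def2-TZVP: eight pairs out of ten stay within 0.4 kcal/mol; of the 154 ranked pairs the ranking survives in 150; in this class one reaction energy alone shifts no more than a difference changes: 0.2 kcal/mol against 0.2 kcal/mol in the median; agreement between the two settings is counted; the accuracy of either level is a separate matter.

The rule, applied to this pair, misses by 0.3 kcal/mol, within the 0.4 kcal/mol allowed; the 3-chlorophenyl member stays the lower member, at M06-2X/def2-TZVP and at ωB97M-V/def2-TZVP.

How often such an estimate holds was counted on some computed cases of the class; for further cases it may hold less often.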